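`C/[C:6](N)=[N:3]/C[C:7](O)=[O:4]`

One change only: the group on C7. In the hydroxy member, `C/[C:6](N)=[N:3]/C[C:7](O)=[O:4]`, C7 carries a hydroxy group; in the methyl member, `C[C:7](C/[N:3]=[C:6](/C)N)=[O:4]`, it carries a methyl group. Everything else in the two drawings is identical. The group sits directly on a reacting atom: C7 is the carbonyl carbon, double-bonded to O4, and it is separated by one methylene from N3, which is double-bonded to C6.

What the drawings demand, for both members: C7-N3 forms and C6-O4 forms. C7-O4 drops to a single bond, and C6-N3 drops to a single bond. The reacting atoms make a ring of four atoms at the transition state. The product, `C[C@@]1(N)O[C@]2(O)CN21` or `C[C@@]12CN1[C@](C)(N)O2`, is bicyclic, a three-membered ring sharing one edge with a four-membered ring.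

Questions to keep open. How high is each barrier? Which of the two new bonds has come further at each saddle point? What charge sits on C7, O4 and N3 there?

Conventions before any energy: the level is B3LYP-D3/TZVP in the gas phase and the energies are given in electronic energy, unless something else is named; a barrier is counted from the reactant as the data set optimised it on its own. The energies are the RGD1 data set's own, at B3LYP-D3/TZVP; the set assigned each saddle point to its reaction with a trained classifier and reports no path followed from any of them at a DFT level; bond orders and charges are ours, at B3LYP-D3(BJ)/def2-SVP on the data set's geometries.

Now the barriers: going from the methyl member to the hydroxy member raises the barrier in electronic energy at B3LYP-D3/TZVP in the gas phase (above the reactant as the data set optimised it on its own) by 9.0 kcal/mol, from 58.5 kcal/mol to 67.5 kcal/mol.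

For everything on bonds and charges, bond orders are Wiberg bond orders in the IAO basis and charges are IAO charges, at B3LYP-D3(BJ)/def2-SVP on the data set's geometries.

The varied group stands on C7. The bond to ask about next is C7-N3, set against C6-O4. In the calculation, C7-N3 is further along than C6-O4 at the transition state of the hydroxy member, and at the transition state of the methyl member, C6-O4 is less advanced than C7-N3. On how evenly the four bonds change: the synchronicity at the transition state of the hydroxy member, 0.76, is larger than that at the transition state of the methyl member, 0.62. On position, the transition state is central in both members. Also noted for both saddle points: the two members are about the same in the mean share of their change in bond order that the two forming bonds have made and the charge on C6, all at the transition state.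

Charges, atom by atom, beginning at the atom that bears the group. For C7, the charge on C7 at the transition state of the hydroxy member, 0.51 e, is more positive than that at the transition state of the methyl member, 0.36 e. For its new bonding partner N3, the charge on N3 at the transition state of the hydroxy member, -0.40 e, is more negative than that at the transition state of the methyl member, -0.36 e. For the carbonyl oxygen, the charge on O4 at the transition state of the methyl member, -0.65 e, is more negative than that at the transition state of the hydroxy member, -0.61 e.

The product side of the step: the reaction energy in electronic energy at B3LYP-D3/TZVP in the gas phase (between the molecules of the two sides, each as the data set optimised it on its own) for the methyl member, 47.7 kcal/mol, is lower than that for the hydroxy member, 61.4 kcal/mol.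

Which charge at the transition state goes with the barrier in this pair?

In this pair the lower barrier in electronic energy at B3LYP-D3/TZVP in the gas phase goes with the more negative charge on O4 at the transition state.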